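`N[C:6](C/[CH:5]=[CH:7]\N)=[CH2:4]`

Two carbon-carbon bonds have to be made in this step, C6-C5 and C7-C4. The bond C6-C4 drops to a single bond, and C7-C5 drops to a single bond as well. No bond is broken outright. The reactant `N[C:6](C/[CH:5]=[CH:7]\N)=[CH2:4]` is an open chain in which a methylene group links C6 to C5, and each of the two double bonds carries one amino group, at C6 and at C7. The product `N[C:6]12C[CH:5]1[CH:7](N)[CH2:4]2` is bicyclic. In it C6, C5 and the linking methylene carbon make up a three-membered ring, while C6, C5, C7 and C4 make up a four-membered ring that shares the C6-C5 edge with it.

At the saddle point the reacting atoms form a ring of four atoms. The saddle point and the minima on both sides of it were optimised at B3LYP-D3(BJ)/def2-SVP, and every other level discussed below is a single point on those geometries.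

What this case can show is limited to one matter. How high is the barrier of this ring closure, and how far does the number depend on the level at which it is evaluated? What does the dispersion term contribute to it? A convention is needed at this point: what follows is electronic energy at B3LYP-D3(BJ)/def2-SVP in the gas phase wherever nothing else is named, with each barrier counted from the minimum at the reactant end of the path.

The dispersion term comes up for inspection at the start: at B3LYP-D3(BJ)/def2-SVP, in electronic energy, the D3(BJ) dispersion term moves the barrier, counted from the minimum at the reactant end of the path, by 0.3 kcal/mol, which counts as about the same. For the next level in the series, the calculation finds that going from B3LYP-D3(BJ)/def2-SVP to M06-2X/def2-TZVP//B3LYP-D3(BJ)/def2-SVP, in electronic energy in the gas phase, raises the barrier, counted from the minimum at the reactant end of the path, by 4.2 kcal/mol. For the remaining level, going from B3LYP-D3(BJ)/def2-SVP to ωB97M-V/def2-TZVP//B3LYP-D3(BJ)/def2-SVP, in electronic energy in the gas phase, raises the barrier, counted from the minimum at the reactant end of the path, by 2.8 kcal/mol.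

The barriers themselves can now be set side by side in the same order: on the geometries optimised at B3LYP-D3(BJ)/def2-SVP, the saddle point's and those of the minima on both sides, the barrier in electronic energy above the minimum at the reactant end of the path in the gas phase comes to 63.3 kcal/mol at B3LYP-D3(BJ)/def2-SVP, 63.6 kcal/mol at B3LYP/def2-SVP, 67.5 kcal/mol at M06-2X/def2-TZVP and 66.1 kcal/mol at ωB97M-V/def2-TZVP.

The other end of the path is a separate matter. How does the bicyclic product lie relative to the open chain? The geometry's own level yields a reaction energy in electronic energy between the minima at the two ends of the path at B3LYP-D3(BJ)/def2-SVP in the gas phase that comes to 22.9 kcal/mol. With the dispersion term left out, the result is a reaction energy in electronic energy between the minima at the two ends of the path at B3LYP/def2-SVP//B3LYP-D3(BJ)/def2-SVP in the gas phase that comes to 22.5 kcal/mol. The third level in the series has a reaction energy in electronic energy between the minima at the two ends of the path at M06-2X/def2-TZVP//B3LYP-D3(BJ)/def2-SVP in the gas phase that comes to 19.1 kcal/mol. The series closes with a reaction energy in electronic energy between the minima at the two ends of the path at ωB97M-V/def2-TZVP//B3LYP-D3(BJ)/def2-SVP in the gas phase that comes to 18.4 kcal/mol.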